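The bonds that have to be made and broken are named by the atom labels of the drawn step, `FC(F)[C@@H:5]1[CH:11]=[CH:7][CH2:8][CH:1]=[CH:9]1>>FC(F)[c:5]1[cH:11][cH:7][cH:8][cH:1][cH:9]1.[H][H]`. The step drawn here, read from left to right, is a loss of dihydrogen from a cyclohexa-1,4-diene to an arene. H5-H8 is the one bond that forms, and H5-C5 and C8-H8 are the two that break. The reactant is a diene whose ring has six members, all of them carbon, and it carries one substituent, a difluoromethyl group. That group stands on C5. C5 also bears H5, and its ring neighbours are C11 and C9. The ring atom three bonds from C5 along either path is C8, a methylene carbon, which bears H8 and another hydrogen that stays bonded to C8 in the drawn product. C8 has C7 and C1 as ring neighbours. The two drawn double bonds of the diene are C11-C7 and C1-C9, and each joins a neighbour of C5 to a neighbour of C8. The remaining four ring bonds, C5-C11, C5-C9, C7-C8 and C8-C1, are drawn single, and each of them has C5 or C8 at one end. H5 and H8 stand on ring atoms that are not bonded to each other, with two carbons between them along either path. No bond within the difluoromethyl group changes as drawn, and the bond joining that group to C5 stays. The products are dihydrogen, made of H5 and H8, and difluoromethylbenzene, and what is new in the latter is its benzene ring: C5-C11, C5-C9, C7-C8 and C8-C1 gain double-bond character, C11-C7 and C1-C9 become arene ring bonds in the same step, C5 bears the difluoromethyl group and no hydrogen, and C8 bears one hydrogen. Counted from the reactant at its lowest located minimum; in this class one molecule passes through the saddle point; all at B3LYP-D3(BJ)/def2-SVP in the gas phase, the geometries and harmonic frequencies too. Added here is the change in zero-point energy, the energy that a molecule's vibrations keep even at absolute zero. In electronic energy 47.9 kcal/mol, with zero-point energy 43.0 kcal/mol: this reaction's correction comes to -4.9 kcal/mol. Over 74 counted reactions of the class: a median of -4.6 kcal/mol, -5.0 kcal/mol to -4.4 kcal/mol for four in five. A margin of 0.4 kcal/mol around the electronic barrier less 4.6 kcal/mol took in at least four in five of these reactions: keep it for a further reaction. Here: 47.9 kcal/mol less 4.6 kcal/mol leaves 43.3 kcal/mol, against 43.0 kcal/mol computed: 0.3 kcal/mol apart, inside the margin.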